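Look with me at the starting molecule, `C[C:3]1=[C:6](O)[N:2]=[C:7](N)NC1`, and read off what sits on the reacting atoms. C3 carries a methyl group and is joined to a ring methylene. C6 carries a hydroxyl group. C7 carries an amino group and is also bonded to the ring nitrogen that bears a hydrogen. N2 stands between C6 and C7. The ring as drawn has six members.

Now turn to the other side, `C[C:3]12CN[C:7]1(N)[N:2]=[C:6]2O`. What has changed? C7-C3 forms, a new bond across the ring. C6-C3 drops to a single bond, C6-N2 rises to a double bond, and C7-N2 drops to a single bond. So the drawn molecule now holds two small rings that share one edge, and both C3 and C7 have four single bonds each.

Which atoms take part at the saddle point? C3, C6, N2 and C7, a ring of four atoms.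

You now have the step in hand, and the questions are about energy. How high is the climb to that saddle point? How high does the bicyclic molecule lie above its starting point? And how much does each number move when you keep the geometries and change the level?

A convention comes before any number: what follows is electronic energy at B3LYP-D3(BJ)/def2-SVP in the gas phase wherever nothing else is named, with each barrier counted from the minimum at the reactant end of the path.

At the geometry's own level the climb comes out as a barrier of 59.7 kcal/mol in electronic energy above the minimum at the reactant end of the path at B3LYP-D3(BJ)/def2-SVP in the gas phase. For the two ends of the path, you get a reaction energy in electronic energy between the minima at the two ends of the path at B3LYP-D3(BJ)/def2-SVP in the gas phase that comes to 49.0 kcal/mol.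

What does the dispersion term do here? Switch it off and you find a barrier of 59.4 kcal/mol in electronic energy above the minimum at the reactant end of the path at B3LYP/def2-SVP//B3LYP-D3(BJ)/def2-SVP in the gas phase. Put as a shift, at B3LYP-D3(BJ)/def2-SVP, in electronic energy, the D3(BJ) dispersion term moves the barrier, counted from the minimum at the reactant end of the path, by 0.3 kcal/mol, which counts as about the same.

Next in line come the two levels with another basis set. One of them yields a barrier of 59.1 kcal/mol in electronic energy above the minimum at the reactant end of the path at M06-2X/def2-TZVP//B3LYP-D3(BJ)/def2-SVP in the gas phase. Against the starting level, going from B3LYP-D3(BJ)/def2-SVP to M06-2X/def2-TZVP//B3LYP-D3(BJ)/def2-SVP, in electronic energy in the gas phase, moves the barrier, counted from the minimum at the reactant end of the path, by 0.6 kcal/mol, which counts as about the same. Its companion number is a reaction energy in electronic energy between the minima at the two ends of the path at M06-2X/def2-TZVP//B3LYP-D3(BJ)/def2-SVP in the gas phase that comes to 44.9 kcal/mol.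

And the remaining level? There the calculation has a barrier of 55.9 kcal/mol in electronic energy above the minimum at the reactant end of the path at ωB97M-V/def2-TZVP//B3LYP-D3(BJ)/def2-SVP in the gas phase. The same single points provide a reaction energy in electronic energy between the minima at the two ends of the path at ωB97M-V/def2-TZVP//B3LYP-D3(BJ)/def2-SVP in the gas phase that comes to 41.0 kcal/mol. As for the shift, going from B3LYP-D3(BJ)/def2-SVP to ωB97M-V/def2-TZVP//B3LYP-D3(BJ)/def2-SVP, in electronic energy in the gas phase, lowers the barrier, counted from the minimum at the reactant end of the path, by 3.8 kcal/mol.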